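Take the ring of six reacting atoms in `CO[c:9]1o[cH:5][cH:2][cH:6]1.Fc1cc(F)cc([CH:8]=[O:7])c1>>CO[C@:9]12O[C@H:5]([CH:2]=[CH:6]1)[C@H:8](c1cc(F)cc(F)c1)[O:7]2`: C5, C2, C6 and C9 come from the oxygen-containing ring, C8 and O7 from the carbonyl group, and the transition state is endo. Two bonds form, C5-C8 and C9-O7. The second member puts bromo in place of methoxy on C9, in `Br[c:9]1[cH:6][cH:2][cH:5]o1`, and keeps the partner `O=Cc1cc(F)cc(F)c1`. C9 gains a bond in this step, and the group under test stands directly on it.

Ahead of any talk of bonds, what has to be known is how high each barrier stands. Any such number needs its terms: the setting, unless another is named: electronic energy, ωB97M-V/def2-TZVP//B3LYP-D3(BJ)/def2-SVP, the gas phase, with a barrier measured from the separated molecules. In the calculation, going from the methoxy member to the bromo member raises the barrier in electronic energy above the separated molecules at ωB97M-V/def2-TZVP//B3LYP-D3(BJ)/def2-SVP in the gas phase by 10.0 kcal/mol, from 13.1 kcal/mol to 23.1 kcal/mol.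

What, then, happens at each transition state? Two terms need stating: by bond order is meant the Wiberg bond order in the IAO basis, by charge the IAO charge, at B3LYP-D3(BJ)/def2-SVP. The group under test stands on C9. The bond to question is C9-O7, set against C5-C8. Has C9-O7 kept up with C5-C8 in the methoxy member? C5-C8 is further along than C9-O7 at the transition state of the methoxy member. And with bromo on C9? At the transition state of the bromo member, C5-C8 is further along than C9-O7. How evenly do the two bonds change in each member? Synchronicity puts a measure on that: the synchronicity at the transition state of the bromo member, 0.78, is larger than that at the transition state of the methoxy member, 0.64.

Where along the path do the two saddle points stand? The transition state is central in both members. What of overall progress and the charges on the carbon pair? The two members are about the same in the mean share of their change in bond order that the two forming bonds have made, the charge on C5 and the charge on C8, all at the transition state.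

Where does each step end, measured from its own reactants? As computed, the reaction energy in electronic energy between the separate, relaxed molecules of the two sides at ωB97M-V/def2-TZVP//B3LYP-D3(BJ)/def2-SVP in the gas phase for the methoxy member, -5.1 kcal/mol, is lower than that for the bromo member, 1.3 kcal/mol. What do the energies from the geometry calculations say about the two barriers? The barrier in electronic energy above the separated molecules at B3LYP-D3(BJ)/def2-SVP in the gas phase for the bromo member, 23.1 kcal/mol, is higher than that for the methoxy member, 12.2 kcal/mol.

A sceptic still wants the atoms of the bond in question. C9 bears the group itself, and its charge is the next thing to check: the charge on C9 at the transition state of the bromo member, 0.23 e, is more negative than that at the transition state of the methoxy member, 0.49 e. Now O7, the other end of the new bond: the charge on O7 at the transition state of the methoxy member, -0.55 e, is more negative than that at the transition state of the bromo member, -0.48 e. Does the charge on O7 at the transition state go along with the barrier here?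

In this pair the lower barrier in electronic energy above the separated molecules at ωB97M-V/def2-TZVP//B3LYP-D3(BJ)/def2-SVP in the gas phase goes with the more negative charge on O7 at the transition state.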